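`C[CH:3]=[N+:5]=[N-:2].Cc1ccc(C[C:7]#[CH:6])cc1`

C3-C7 and N2-C6 are the two bonds to make in `C[CH:3]=[N+:5]=[N-:2].Cc1ccc(C[C:7]#[CH:6])cc1>>Cc1ccc(C[C:7]2=[CH:6][N:2]=[N:5][C@@H:3]2C)cc1`. No bond has to break. C3-N5 drops to a single bond: it is drawn double in the diazo compound and single in the product. C7-C6 drops to a double bond from the triple bond of the alkyne. N5-N2 is drawn double on both sides. As drawn, from left to right, this step is a 1,3-dipolar cycloaddition of a diazo compound to an alkyne.

Reading the atoms, for later me: C3 carries a methyl group and one hydrogen, and N5 links it to the terminal N2. On the other molecule, C6 is the terminal alkyne carbon with its hydrogen, and C7 carries the methylene attached to a benzene ring with a para methyl group. In the product, the carbons C3, C7 and C6 and the nitrogens N2 and N5 are closed into one ring, and C6 keeps its hydrogen. At the saddle point the reacting atoms form a ring of five atoms.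

What is open? How high does that saddle point stand above the complex of the two partners? What does the whole step release? And how far does each number differ from one level to the next, with the structures left alone?

The saddle point and the minima on both sides were optimised at B3LYP-D3(BJ)/def2-SVP, and each other level is a single point on those structures. Convention for these notes: here the level is B3LYP-D3(BJ)/def2-SVP in the gas phase, energies are told in electronic energy and a barrier is measured from the complex of the two partners, save where something else is named.

The calculation gives a barrier of 16.9 kcal/mol above the complex of the two partners, in electronic energy at B3LYP-D3(BJ)/def2-SVP in the gas phase. For the whole step I note a reaction energy that comes to -50.9 kcal/mol between the minima at the two ends of the path, in electronic energy at B3LYP-D3(BJ)/def2-SVP in the gas phase.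

Next in line is B3LYP/6-31G(d). What does the saddle point come to there? This single point has a barrier of 16.2 kcal/mol above the complex of the two partners, in electronic energy at B3LYP/6-31G(d)//B3LYP-D3(BJ)/def2-SVP in the gas phase. Beside it goes a reaction energy that comes to -55.2 kcal/mol between the minima at the two ends of the path, in electronic energy at B3LYP/6-31G(d)//B3LYP-D3(BJ)/def2-SVP in the gas phase. Going from B3LYP-D3(BJ)/def2-SVP to B3LYP/6-31G(d)//B3LYP-D3(BJ)/def2-SVP, in electronic energy in the gas phase, moves the barrier, counted from the complex of the two partners, by 0.7 kcal/mol: the two values count as about the same.

Then the other functional name, PBE0-D3(BJ)/def2-SVP, again as a single point. Here the saddle point comes with a barrier of 15.8 kcal/mol above the complex of the two partners, in electronic energy at PBE0-D3(BJ)/def2-SVP//B3LYP-D3(BJ)/def2-SVP in the gas phase. For the step as a whole I write down a reaction energy that comes to -60.0 kcal/mol between the minima at the two ends of the path, in electronic energy at PBE0-D3(BJ)/def2-SVP//B3LYP-D3(BJ)/def2-SVP in the gas phase. Going from B3LYP-D3(BJ)/def2-SVP to PBE0-D3(BJ)/def2-SVP//B3LYP-D3(BJ)/def2-SVP, in electronic energy in the gas phase, lowers the barrier, counted from the complex of the two partners, by 1.1 kcal/mol.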